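How high is the barrier for this step, `C(NCCC(C)C)(=O)Cn1c(c2ccc[n:6]c2c(c1)Br)=O.C([CH2:3][Br:9])=C>>[CH2:3](C=C)[n+:6]1cccc2c1c(cn(CC(=O)NCCC(C)C)c2=O)Br.[Br-:9]`, and how long are the two changing bonds at its transition state?

On seeing the structures, the forecaster reasoned that N6 would attack C3 from the back and expel bromide. It reasoned that two neutral partners would become a cation and an anion. The forecaster thought that only the attraction between the ions and internal contacts would steady that charge. The allyl group should help, because the neighbouring double bond would overlap with the p-like orbital on C3. The forecaster expected N6 to be a poor nucleophile. The fused ring with its carbonyl group should draw electron density away, and the ring bromine should lower the basicity of N6. Both effects should raise the barrier. The amide hydrogen on the flexible side chain could reach the departing bromide, and the ring system could help to carry the positive charge. From that balance the forecaster inferred a value for the barrier. It reasoned that the need to build up charge would stretch C3-Br9 well beyond its normal length. It thought that the allylic carbon would permit a somewhat loose transition state. It argued that the ring bromine would keep N6 from closing in on C3 completely.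

Now let us look at what the drawing fixes. Two bonds change: N6-C3 forms and C3-Br9 breaks. In the drawn product N6 bears the allyl group and a positive charge, and Br9 stands apart as bromide. The amide side chain and the ring bromine appear unchanged on both sides.

What happens here is a halide displacement at carbon by the ring nitrogen of a pyridine-type ring.

Energies and structures were taken from the neural network potential OrbMol v2.

One convention for what comes next: gas-phase free energy (298 K and 1 atm, low modes treated after Grimme) is meant, measured from the complex of the two partners, where nothing else is named.

Take the height of the climb. The calculation arrives at a barrier that comes to 43.3 kcal/mol. The blind forecast of 26.0 kcal/mol for the barrier ended up 17.3 kcal/mol too low. The path was followed from one initial conformer.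

Now for the transition state itself. A definition helps here: charges and Wiberg bond orders are from GFN2-xTB. The computed structure shows an N6-C3 bond order of 0.50 in the transition state and a C3-Br9 bond order of 0.28. For scale, the intact bonds measure C3-Br9 at 1.96 Å in the path's first minimum and N6-C3 at 1.50 Å at the product end. The forming bond comes next, with N6-C3 measuring 1.88 Å at the saddle. The guess of 2.05 Å for N6-C3 lay 0.17 Å too long. The breaking bond shows a C3-Br9 length of 2.72 Å in the transition state. The guess of 2.55 Å for C3-Br9 was 0.17 Å too short. The potential was fitted to ωB97M-V with def2-TZVPD.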